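The case starts at the reactant end of the path, with two molecules and every bond as drawn. One is a six-membered ring holding three nitrogen atoms and carrying an ethyl group. The other is an alkyne with a hydrogen at one end and a chlorophenyl group at the other. The step as drawn is `CC[c:7]1nc[cH:2][n:9][n:3]1.Clc1cccc([C:4]#[CH:6])c1>>CC[c:7]1nc[cH:2][cH:6][c:4]1-c1cccc(Cl)c1.[N:9]#[N:3]`.

In the labels, the ethyl group stands on C7, and the ring runs from C7 through N3 and N9 to C2, with two unlabelled ring atoms closing the way back to C7. The alkyne carbons are C4, which bears the chlorophenyl group, and C6, which bears the hydrogen. Two bonds form, C7-C4 and C2-C6. Two bonds break, C7-N3 and N9-C2. Each of the ring carbons C7 and C2 gives up a bond to nitrogen and takes up a bond to an alkyne carbon. The neighbouring nitrogens N3 and N9 are the pair that leaves, as dinitrogen. The ring that remains has six members, one of them nitrogen, with the ethyl group and the chlorophenyl group on neighbouring carbons. The drawing leaves open the sequence of these changes along the path and the height of the barrier.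

The step drawn here, read from left to right, is a Diels-Alder reaction of a triazine or pyridazine with an alkyne in which dinitrogen leaves in the same kinetic step. From the saddle point the path followed at this level leads down to the aromatic ring and dinitrogen and passes the bicyclic adduct's geometry without stopping at a minimum.

Bond orders are Wiberg bond orders in the IAO basis. The level is B3LYP-D3(BJ)/def2-SVP in the gas phase, the energies are given in electronic energy and a barrier is counted from the complex of the two partners, unless something else is named.

Where on the path does the transition state lie? The transition state is reached at 16% of the stretch of the path in which the bonds change. The next matter is the height of this saddle point. The transition state carries a 26.3 kcal/mol barrier in electronic energy above the complex of the two partners at B3LYP-D3(BJ)/def2-SVP in the gas phase. Beside it stands a 29.4 kcal/mol barrier in electronic energy above the complex of the two partners at ωB97M-V/def2-TZVP//B3LYP-D3(BJ)/def2-SVP in the gas phase.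

How far have the forming and breaking bonds come at the transition state? Early or late is judged here by the bond orders: on average the four forming and breaking bonds have come 20% of their way at the transition state (early under 40%, late over 60%), which makes it early; the place on the way, in per cent of the stretch, is a second measure. And how do C2-C6, C7-C4 and C7-N3 stand against one another there? At the transition state, C7-C4 is less advanced than C2-C6, and at the transition state, C2-C6 is further along than C7-N3.

The path runs in two stages through a single transition state, with no minimum between them. Do the four bonds change together or one after the other? Along the path C2-C6 changes before C7-N3, and along the path N9-C2 lags behind C7-C4. Along the path N9-C2 and C7-N3 change together.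

Look at C2-C6 and C7-C4 alongside C7-N3 and N9-C2: at 26% of the stretch of the path in which the bonds change, the electronic energy at B3LYP-D3(BJ)/def2-SVP in the gas phase is 20.8 kcal/mol above the complex of the two partners, with C7-C4 at 2.30 Å (bond order 0.40), C2-C6 at 1.72 Å (0.76), C7-N3 at 1.41 Å (1.14), N9-C2 at 1.45 Å (1.05). Now to the two bonds into the ring nitrogens, C7-N3 and N9-C2: at 75% of that stretch the energy is -22.6 kcal/mol, with C7-C4 at 1.48 Å (bond order 1.09), C2-C6 at 1.46 Å (1.17), C7-N3 at 1.83 Å (0.49), N9-C2 at 1.85 Å (0.49).

At 75% of that stretch the path is not yet at its end: the energy there lies 68.2 kcal/mol above the minimum at the product end of the path. The calculation gives a -90.8 kcal/mol reaction energy in electronic energy between the minima at the two ends of the path at B3LYP-D3(BJ)/def2-SVP in the gas phase.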